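How high is the barrier when this bicyclic compound gives off carbon dioxide, and what margin do I keep on a further step of its kind?

Start with the drawing, and with the groups on and next to the reacting atoms: `CO[C@@H]1[C@@H](C#N)[C@@H:2]2[CH:8]=[CH:7][C@H:4]1[C:5](=O)[O:6]2>>O=[C:5]=[O:6].CO[C@@H]1[C@@H](C#N)[CH:2]=[CH:8][CH:7]=[CH:4]1`. As drawn, from left to right, this step is a retro-Diels-Alder loss of carbon dioxide from the bicyclic adduct of a 2-pyrone and an alkene.

The reactant has two bridgehead carbons, C2 and C4, each bearing one hydrogen. C2 carries the ring oxygen O6, and C4 carries the carbonyl carbon C5. The cyano group sits on the ring carbon next to C2, the methoxy group sits on the ring carbon next to C4, and those two substituted carbons are bonded to each other. C5 and O6 form an ester bridge between C4 and C2, and the double bond C7-C8 forms another.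

Two bonds break: C4-C5 and C2-O6. C5 and O6, with the carbonyl oxygen, make up carbon dioxide, in which O6-C5 rises to a double bond. The other product, `CO[C@H]1[CH:4]=[CH:7][CH:8]=[CH:2][C@@H]1C#N`, is a six-membered carbon ring with a new diene: C4-C7 and C8-C2 each rise to a double bond, and C7-C8 drops to a single bond. C2 and C4 are now alkene carbons, each bearing one hydrogen.

In the steps of this class one molecule passes through the saddle point; either barrier is a height above the reactant at its lowest located minimum; energies, harmonic frequencies and geometries are from B3LYP-D3(BJ)/def2-SVP, gas phase. Vibrations keep half a quantum each even at absolute zero: the zero-point energy; its change on the way to the saddle point goes into the barrier. This step has an electronic barrier of 33.0 kcal/mol; with zero-point energy it stands at 30.4 kcal/mol: a correction of -2.6 kcal/mol. Counted over 413 of the class's steps, the correction has a median of -2.6 kcal/mol; the middle four fifths reach from -2.7 kcal/mol to -2.4 kcal/mol; the step told here lies inside that range. An estimate for a further step of the class: its electronic barrier with 2.6 kcal/mol taken off, give or take 0.2 kcal/mol; at least four counted steps in five bear that out. Checked on this step itself: 30.4 kcal/mol from the rule, 30.4 kcal/mol from the calculation, a distance of 0.0 kcal/mol, inside the margin. On the same geometries the more reliable ωB97M-V/def2-TZVP gives this step an electronic barrier of 40.2 kcal/mol.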